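Two bonds have to break in `CCC[C:8]1=[CH:2][CH2:7][O:5][S@@:1](=O)[CH2:4]1>>CCC[C:8]([CH:2]=[CH2:7])=[CH2:4].O=[S:1]=[O:5]`: C4-S1 and C7-O5. The drawing joins no atoms that were apart in the reactant. The ring of the reactant has six atoms, C8, C2, C7, O5, S1 and C4, and its one carbon-carbon double bond is C8-C2. The propyl chain stays on C8, and the second oxygen stays on S1. As the ring opens, C8-C2 drops to a single bond, while C4-C8 and C2-C7 each rise to a double bond. O5-S1 also rises to a double bond, and the sulfur leaves with both oxygens. As drawn, from left to right, this step is a retro-hetero-Diels-Alder loss of sulfur dioxide from a sultine to a diene.

So one saddle point lies between the two ends of this step. How high is it? And when somebody says "the barrier", which kind of energy, which zero and which level stand behind the word?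

A starting number has to be fixed before anything else can be compared with it. What follows is electronic energy at ωB97M-V/def2-TZVP on geometries from B3LYP-D3(BJ)/def2-SVP in the gas phase wherever nothing else is named, with each barrier counted from the reactant at its lowest located minimum. On that footing, the step faces a barrier in electronic energy above the reactant at its lowest located minimum at ωB97M-V/def2-TZVP//B3LYP-D3(BJ)/def2-SVP in the gas phase that comes to 23.6 kcal/mol.

What becomes of this number when the vibrations of the molecule enter? The next entry on the ladder of energies is a barrier in electronic energy with zero-point energy above the reactant at its lowest located minimum at ωB97M-V/def2-TZVP//B3LYP-D3(BJ)/def2-SVP in the gas phase that comes to 21.9 kcal/mol. One rung on stands a barrier in enthalpy above the reactant at its lowest located minimum at ωB97M-V/def2-TZVP//B3LYP-D3(BJ)/def2-SVP in the gas phase that comes to 22.0 kcal/mol.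

And what does a free energy say? The calculation arrives at a barrier in free energy (harmonic, 1 atm) above the reactant at its lowest located minimum at ωB97M-V/def2-TZVP//B3LYP-D3(BJ)/def2-SVP in the gas phase that comes to 22.3 kcal/mol. The other treatment of the low modes yields a barrier in free energy (low modes after Grimme, 1 atm) above the reactant at its lowest located minimum at ωB97M-V/def2-TZVP//B3LYP-D3(BJ)/def2-SVP in the gas phase that comes to 22.0 kcal/mol.

Which standard state do these figures refer to? The standard state of a free energy for dissolved species is the fixed concentration at which each species is counted. On that reference, the step shows a barrier in free energy (harmonic, 1 M) above the reactant at its lowest located minimum at ωB97M-V/def2-TZVP//B3LYP-D3(BJ)/def2-SVP in the gas phase that comes to 22.3 kcal/mol. With the low modes treated the other way, it shows a barrier in free energy (low modes after Grimme, 1 M) above the reactant at its lowest located minimum at ωB97M-V/def2-TZVP//B3LYP-D3(BJ)/def2-SVP in the gas phase that comes to 22.0 kcal/mol.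

What happens if the structures stay exactly as they are and only the method for the electronic energy changes? On the geometries optimised at B3LYP-D3(BJ)/def2-SVP, the saddle point's and those of the minima on both sides, the barrier in electronic energy above the reactant at its lowest located minimum in the gas phase comes to 19.9 kcal/mol at B3LYP-D3(BJ)/def2-SVP, 26.3 kcal/mol at M06-2X/6-311+G(d,p), 24.5 kcal/mol at M06-2X/def2-TZVP and 23.6 kcal/mol at ωB97M-V/def2-TZVP.

How large is each shift against the level that produced the geometries? Going from B3LYP-D3(BJ)/def2-SVP to M06-2X/6-311+G(d,p)//B3LYP-D3(BJ)/def2-SVP, in electronic energy in the gas phase, raises the barrier, counted from the reactant at its lowest located minimum, by 6.4 kcal/mol. With the other basis set, going from B3LYP-D3(BJ)/def2-SVP to M06-2X/def2-TZVP//B3LYP-D3(BJ)/def2-SVP, in electronic energy in the gas phase, raises the barrier, counted from the reactant at its lowest located minimum, by 4.6 kcal/mol.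

Where does the step lead? It ends with a reaction energy in electronic energy between the minima at the two ends of the path at ωB97M-V/def2-TZVP//B3LYP-D3(BJ)/def2-SVP in the gas phase that comes to 6.3 kcal/mol. It also shows a reaction energy in electronic energy between the minima at the two ends of the path at B3LYP-D3(BJ)/def2-SVP in the gas phase that comes to 8.3 kcal/mol.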